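The ring of atoms in which the bonds change is read from the reaction as drawn, `CC(=O)[C:1]#[N+:9][O-:2].CC(=O)O[CH:6]=[CH2:5]>>CC(=O)O[C@H:6]1[C:1](C(C)=O)=[N:9][O:2][CH2:5]1`: at the saddle point it holds five atoms, C1, N9, O2, C5 and C6. Three of them come from the nitrile oxide `CC(=O)[C:1]#[N+:9][O-:2]`. Its carbon C1 carries an acetyl group and is triple-bonded to N9, which bears a formal positive charge and is bonded to O2, which bears a formal negative charge. The other two come from vinyl acetate `[CH2:5]=[CH:6]OC(C)=O`, whose double bond joins C6, the carbon that carries the acetoxy group through its ester oxygen, to C5, the unsubstituted methylene end. The three-atom chain has two ends, C1 and O2, and the double bond has two different ends. The product `CC(=O)O[C@@H:6]1[CH2:5][O:2][N:9]=[C:1]1C(C)=O` pairs them in one way: C1-C6 forms and O2-C5 forms, in the same step. C1-N9 drops from a triple to a double bond, and C6-C5 drops to a single bond. N9-O2 is drawn as a single bond on both sides of the arrow, and the formal charges on N9 and O2 are gone in the product. Read round the five-membered ring of the product, O2 is bonded to the methylene carbon C5, C5 to C6, C6 to C1, C1 by its double bond to N9, and N9 back to O2. The acetyl group on C1 and the acetoxy group on C6 stand on neighbouring ring atoms, and C6 is a stereocentre as drawn in the product. How high is the barrier to this ring closure?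

No structure was relaxed in a solvent: each number there rests on single points at the gas-phase geometries and is set against the gas phase; energies are electronic, at B3LYP-D3(BJ)/def2-SVP, the barrier counted from the complex of the two partners; 0.5 kcal/mol or less counts as about the same. For this ring closure the calculation gives a barrier of 19.3 kcal/mol in the gas phase. The carbonyl groups of the acetyl and acetoxy substituents take no part in the bond changes as drawn. In the conductor-like model acetonitrile lowers the barrier by 1.3 kcal/mol and toluene lowers it by 0.7 kcal/mol. In SMD acetonitrile lowers the barrier by 1.6 kcal/mol and toluene lowers it by 0.6 kcal/mol. The conductor-like model and SMD lie within 0.5 kcal/mol of each other in the barrier, for each solvent. Charges are IAO charges. The labelled atoms are C1, N9 and O2 of the nitrile oxide and C6 and C5 of vinyl acetate; at them C1-C6 and O2-C5 form, C1-N9 drops to a double bond and C6-C5 drops to a single bond. Signs aside, the labelled atoms bear 0.26 e less charge at the transition state than at the reactant end of the path. Take 100 steps computed alike whose labelled atoms bear over 0.10 e less charge, signs aside, at the transition state: acetonitrile in the conductor-like model lowers the barrier in 31 of them, leaves it about the same in 36 and raises it in 33; this step is among the 31 with the lower barrier; in SMD acetonitrile lowers this step's barrier.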